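The bonds to be made and broken can be read from the labels of the drawn step: `C[c:8]1nc[cH:2][n:5][n:7]1.CCO[C:1]#[CH:6]>>CCO[c:1]1[c:8](C)nc[cH:2][cH:6]1.[N:5]#[N:7]`. As drawn, from left to right, this step is a Diels-Alder reaction of a triazine or pyridazine with an alkyne in which dinitrogen leaves in the same kinetic step. From the saddle point the path followed at this level leads down to the aromatic ring and dinitrogen and passes the bicyclic adduct's geometry without stopping at a minimum. C8-C1 and C2-C6 are new on the product side, and C8-N7 and N5-C2 are gone. The left side holds two molecules. The first is a triazine, a six-membered ring of three nitrogen atoms and three carbon atoms. Its ring carbon C8 carries a methyl group, and its ring carbon C2 carries a hydrogen. C8 is bonded to N7 and C2 to N5, and the ring bond N7-N5 joins these two nitrogen atoms. The second molecule is ethoxyacetylene, an alkyne whose triple bond C1-C6 has the ethoxy group on C1, attached through oxygen, and a hydrogen on C6. On the right stand two other molecules. One is a pyridine, a six-membered ring of one nitrogen atom and five carbon atoms. C1-C6 is one of its ring bonds, and the ethoxy and methyl groups stand on the neighbouring ring atoms C1 and C8. The other is dinitrogen, with N5 and N7 joined by a triple bond. The two reaction energies told here are taken between the separate, relaxed molecules of the two sides, as the product side's energy less the reactant side's; the class is one in which two molecules become two others; the level is B3LYP-D3(BJ)/def2-SVP in the gas phase, for geometries and harmonic frequencies too. This step's reaction energy is -106.0 kcal/mol in electronic energy and -105.0 kcal/mol with zero-point energy: a correction of +1.0 kcal/mol. The correction is a change in zero-point energy, the energy that every vibration keeps even at absolute zero: the product side's less the reactant side's. Class aside, over 2,071 computed steps in which two molecules become two others, none larger than 23 non-hydrogen atoms, the corrections have their median at +1.2 kcal/mol; -0.2 kcal/mol to +1.8 kcal/mol holds four in five; where no class is known, add 1.2 kcal/mol to the electronic reaction energy and keep a margin of 1.4 kcal/mol. A step run backwards has the opposite correction, though, so that estimate holds only for steps like those counted. Narrowed to this class (156 counted steps) the median correction is +1.0 kcal/mol and four in five fall between +0.6 kcal/mol and +1.4 kcal/mol; the step told here stands inside that range. With the class known, add 1.0 kcal/mol to a further step's electronic reaction energy to get the one with zero-point energy, with a margin of 0.4 kcal/mol, that range's farthest reach from its median; both margins are on the correction between the two kinds of energy, neither on the level's own error. Here the rule by the count of molecules yields -104.8 kcal/mol and the calculation -105.0 kcal/mol: a gap of 0.2 kcal/mol, inside that rule's margin of 1.4 kcal/mol. The class's rule on this step: -106.0 kcal/mol plus 1.0 kcal/mol gives -105.0 kcal/mol, which is the computed value to the tenth; here the class's rule comes nearer.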